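`NC(=O)[C@H:3]1[CH:4]=[CH:6][CH2:5]1`

The bonds to be made and broken in this step all lie among the four labelled carbons C3, C4, C5 and C6 of `NC(=O)[C@H:3]1[CH:4]=[CH:6][CH2:5]1>>NC(=O)/[CH:3]=[CH:4]\[CH:6]=[CH2:5]`. As drawn, from left to right, this step is an electrocyclic ring opening of a cyclobutene. On the left stands a cyclobutene: a four-membered carbocycle with one carbon-carbon double bond and a primary amide group as its sole substituent. Going round the ring, C3 is bonded to C4, C4 is double-bonded to C6, C6 is bonded to C5, and C5 is bonded back to C3. On the right stands an open chain of these carbons in the order C3, C4, C6, C5, with the amide group at one end and a methylene group at the other, and with two carbon-carbon double bonds separated by one single bond.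

One bond between two atoms is lost: C3-C5 breaks, and the ring opens there. No bond forms between atoms that were apart in the reactant, for every pair joined in the product is already joined on the left. The other three changes are changes of order along the chain. C3-C4 rises to a double bond, C6-C5 rises to a double bond, and C4-C6 drops to a single bond. The one double bond of the ring thus gives way to two double bonds, one on each side of the central link of the chain.

The four carbons differ in what they carry. C3, one end of the breaking bond, bears the amide group, attached through its carbonyl carbon, and one hydrogen. C5, the other end, is a methylene carbon with two hydrogens and no substituent. C4 stands next to C3 and C6 next to C5, and each of these two carries one hydrogen. These hydrogen counts hold on both sides, so no hydrogen moves. The amide group keeps its carbon-oxygen double bond and its carbon-nitrogen bond as drawn on both sides. C3 is a stereocentre in the reactant; in the product it is a doubly bonded carbon and no stereocentre remains. Across the new double bond, the amide group and the vinyl unit of C6 and C5 are drawn cis. Reactant and product are isomers, with no formal charge on any atom.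

At B3LYP-D3(BJ)/def2-SVP in the gas phase: electronic energies, counted from the minimum at the reactant end of the path; a bond's progress is the share made of its change in Wiberg bond order between the path's two ends. The barrier comes to 33.8 kcal/mol, the reaction energy to -8.1 kcal/mol. The saddle point in numbers: C3-C5 2.19 Å (bond order 0.56). At the saddle point the breaking bond has come 46% of its way; its class, 210 steps computed alike, has a median of 45%, with eight of ten from 41% to 49%: this step lies inside that span. These steps split at their median reaction energy, -9.5 kcal/mol: the more downhill half has its saddle points at a median of 46%, the other half at 43%: in this class the two halves do not part clearly; this step is of the less downhill half. From class to class: of the 87 classes computed alike, the third whose median reaction energies are the most downhill (-107.9 kcal/mol to -31.5 kcal/mol) has its classes' saddle points at a median of 27%, the middle third 39%, the third at the uphill end (-9.5 kcal/mol to +39.7 kcal/mol) 51%; this step's class, at -9.5 kcal/mol, is of the last third; for related steps textbooks know this direction, the more downhill the earlier the saddle point, as the Hammond postulate.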